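`[F:5][C:4][F:9].C[C:6]#[CH:1]`

Two fluorine atoms, F5 and F9, sit on the carbene carbon C4 of `[F:5][C:4][F:9]`, and C4 carries nothing else. In the alkyne `C[C:6]#[CH:1]`, a methyl group sits on C6, and the other alkyne carbon, C1, carries one hydrogen atom. The reaction as drawn is `[F:5][C:4][F:9].C[C:6]#[CH:1]>>C[C:6]1=[CH:1][C@:4]1([F:5])[F:9]`. As drawn, from left to right, this step is an addition of a singlet carbene to an alkyne (a cyclopropene forms). The carbene contributes the single atom C4 to the new bonds, and each alkyne carbon receives one of them: C4-C1 forms and C4-C6 forms. C4 has two bonds in the carbene and four in the product. The two new bonds close a ring of three carbon atoms, C1, C4 and C6. C1-C6, a triple bond in the alkyne, is a double bond in the product, and it lies inside that ring. No bond breaks as drawn. The barriers told here are electronic energies, all at B3LYP-D3(BJ)/def2-SVP; a solvent model enters by single points alone, on the geometries optimised in the gas phase; barriers are heights above the separated molecules. This step has a barrier of 6.3 kcal/mol in the gas phase and one of 7.8 kcal/mol in a conductor-like polarizable continuum model of acetonitrile: the change of medium shifts the barrier by +1.5 kcal/mol. With 101 steps of this class counted, the same change of medium shifts the barrier by +1.3 kcal/mol in the median, and by +0.9 kcal/mol to +1.7 kcal/mol in eight of ten; this step, itself counted, lies within that span. If a further step of this class is in question, the barrier in the conductor-like model of acetonitrile is estimated as the one in the gas phase plus 1.3 kcal/mol; the margin on that is 0.4 kcal/mol (so far does the span reach from its median); the margin takes up the spread of the shift: how near a continuum model comes to a real solvent is another matter. With this step's own numbers the rule reads 6.3 kcal/mol plus 1.3 kcal/mol, or 7.6 kcal/mol; the calculation in the conductor-like model of acetonitrile gives 7.8 kcal/mol, and that leaves 0.2 kcal/mol, inside the margin; without the 1.3 kcal/mol of the rule the gap is 1.5 kcal/mol. With the geometries unchanged, a better level, ωB97M-V/def2-TZVP, gives this step a gas-phase barrier of 13.5 kcal/mol.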